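`F[C:7]([CH:9]=[CH2:8])=[CH2:6].C[C:4]#[C:2]C#N>>C[C:4]1=[C:2](C#N)[CH2:6][C:7](F)=[CH:9][CH2:8]1`

`Fc1ccc([C:7]([CH:9]=[CH2:8])=[CH2:6])cc1.C[C:4]#[C:2]C#N>>C[C:4]1=[C:2](C#N)[CH2:6][C:7](c2ccc(F)cc2)=[CH:9][CH2:8]1`

Read from left to right, both reactions drawn here are of one class: each is a Diels-Alder reaction with an alkyne as the dienophile.

The alkyne is the same in the fluoro member and the 4-fluorophenyl member: a chain of four carbons with a methyl group on C4, a cyano group on C2, and the triple bond C4-C2 between them. The partner in each member is a diene, with double bonds C7-C6 and C8-C9 joined through the single bond C9-C7, and with methylene ends at C6 and C8. Two bonds form in both reactions. C8-C4 forms between a methylene end and the alkyne carbon that bears the methyl group, and C6-C2 forms between the other methylene end and the alkyne carbon that bears the cyano group. No bond breaks outright. In the same step, C7-C6 drops to a single bond, C8-C9 drops to a single bond, C9-C7 rises to a double bond, and C4-C2 drops to a double bond.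

The one group that is changed sits on C7. In the fluoro member, C7 carries a fluorine atom directly. In the 4-fluorophenyl member, C7 carries a benzene ring, with a fluorine atom on the ring carbon opposite the point of attachment. C7 takes part in neither new bond, but it is bonded directly to C6, which does. Each product is a six-membered ring made up of C2, C4, C8, C9, C7 and C6, and it keeps the methyl group, the cyano group and the group on C7.

The numbers compared are barriers at B3LYP-D3(BJ)/def2-SVP in the gas phase; both kinds of energy are computed on one set of geometries, optimised at B3LYP-D3(BJ)/def2-SVP, with the harmonic frequencies from there; which barrier is the lower is said only for gaps over 1.0 kcal/mol; the two barriers have the same kind of zero: the separated molecules; for the free energies every molecule counts as an ideal gas at 1 atm and 298.15 K; at the saddle point the two molecules move as one: of two molecules' translation and rotation only one molecule's is left, and the free energy counts that loss where the electronic energy does not.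

In electronic energy the barrier is 19.4 kcal/mol for the fluoro member and 15.4 kcal/mol for the 4-fluorophenyl member; between the two lies a gap of 4.0 kcal/mol, the 4-fluorophenyl member being the lower.

The barriers in free energy are 32.3 kcal/mol for the fluoro member and 28.6 kcal/mol for the 4-fluorophenyl member; the 4-fluorophenyl member's is the lower by 3.7 kcal/mol.

The change from electronic energy to free energy moves the fluoro member's barrier by +12.9 kcal/mol and the 4-fluorophenyl member's by +13.2 kcal/mol; with its sign, as the 4-fluorophenyl member's barrier less the fluoro member's, the gap reads -4.0 kcal/mol and then -3.7 kcal/mol: a move of 0.3 kcal/mol.

Taking the counted pairs of the class together, 215 pairs of 239 reactions, barriers move by 12.5 kcal/mol in the median, gaps by 0.4 kcal/mol, each taken without its sign; in eight of ten pairs the gap moves by 0.7 kcal/mol at most; the order that is called in electronic energy, in 138 pairs, stands in free energy in 126, is turned round in none and is too close to call in 12; this pair is among those counted.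

Should a further pair of this class come up, the gap in electronic energy carries over to free energy as it is, within 0.7 kcal/mol in eight cases of ten; a single barrier is another matter: its median move, 12.5 kcal/mol, is at least twice the gap's, 0.4 kcal/mol; none of these numbers says how accurate the harmonic treatment is.

With 0.3 kcal/mol, the move of this pair's gap lies within the allowance of 0.7 kcal/mol; the order of the two holds, with the 4-fluorophenyl member the lower in electronic energy as in free energy.

How often such an estimate holds was counted on some computed cases of the class; for further cases it may hold less often.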